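Question: for the step `c1c(C[N:3](CCC[CH2:1][Br:6])[C@@H]2CS(=O)(CC2)=O)ccc(-c2cccc3nc(nn23)NC(C2CC2)=O)c1>>[N+:3]1([C@@H]2CS(CC2)(=O)=O)([CH2:1]CCC1)Cc1ccc(cc1)-c1n2nc(nc2ccc1)NC(C1CC1)=O.[Br-:6]`, how high is the barrier, and how long are N3-C1 and C1-Br6 at the saddle point?

On first sight of the structures the forecaster thought that a neutral molecule must here become a separated cation and anion in vacuum. It reasoned that this charge creation would weigh heavily on the barrier. The forecaster expected a late transition state on that account. The carbon-bromine bond should be well stretched, with the bromine carrying much of a negative charge. The forming N3-C1 bond should be fairly short, since the growing ammonium charge would need the bromide close by for electrostatic support.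

For the barrier, the forecaster weighed further effects. It expected the short tether to bend the line through nitrogen, carbon and bromine noticeably. It also thought that the neighbouring sulfone ring would lower the nucleophilicity of the nitrogen slightly. Both effects should raise the barrier. Against this, the forecaster reasoned that the polar sulfone could offer the departing bromide some stabilisation. It expected the carbon-bromine distance to lie well beyond a normal bond and the N3-C1 distance to be moderately longer than the final bond.

As drawn, the step is a displacement of bromide by an amine of the same chain, which closes a ring. In the reactant, N3 carries a benzylic methylene group, a carbon of the sulfone ring and a four-carbon chain. C1 is the terminal carbon of that chain and bears Br6. N3-C1 forms and C1-Br6 breaks, and the product is an ammonium cation beside a bromide ion.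

Both geometries and energies come from the neural network potential OrbMol v2. The scale is gas-phase electronic energy, from the path's first minimum, save where noted. The height of this step comes out as a 30.5 kcal/mol barrier. The blind forecast of 24.0 kcal/mol for the barrier came out 6.5 kcal/mol too low. For the balance between the two sides, the calculation gives a reaction energy of 3.3 kcal/mol from one end of the path to the other, with the products still together as an ion pair. The barrier rests on one starting conformer.

Now the geometry of the two changing bonds. GFN2-xTB provided the bond orders, of Wiberg's kind. The breaking bond comes up for inspection here, and the reactant has a C1-Br6 length of 1.96 Å in the path's first minimum. The optimised saddle point shows a C1-Br6 distance of 2.57 Å in the transition structure, with a bond order of 0.50 for C1-Br6. The guess of 2.60 Å for C1-Br6 lay 0.03 Å too long.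

The forming bond is the remaining question. The product has N3-C1 measuring 1.53 Å in the path's last minimum. The saddle point has N3-C1 measuring 2.00 Å at the saddle point, with a bond order of 0.35 for N3-C1. The forecast of 2.07 Å for N3-C1 proved 0.07 Å too long. The potential stands in for ωB97M-V with def2-TZVPD. The reaction energy is uphill only because nothing solvates the ions in the gas phase: in a polar solvent such a ring closure runs downhill, to the ammonium salt.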